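Which bonds have to be made and broken in `C1CC1[CH2:5][OH:1].C/[CH:7]=[N:9]/C>>C1CC1[CH:5]=[O:1].C[CH2:7][NH:9]C`?

As drawn, from left to right, this step is an uncatalysed transfer of two hydrogens from an alcohol to an imine.

H5-C7 and H1-N9 are the two new bonds that form. H5-C5 and O1-H1 are the two bonds that break. Between the atoms that stay bonded to each other, C5-O1 rises to a double bond and C7-N9 drops to a single bond.

Which atoms give up the hydrogens? They belong to the alcohol `[OH:1][CH2:5]C1CC1`. Its carbon C5 bears O1, H5, another hydrogen and a three-membered carbon ring. Its oxygen O1 bears C5 and H1. The two hydrogens that travel therefore stand on neighbouring atoms, one on carbon and one on oxygen.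

Which atoms take them up? They belong to the imine `C/[CH:7]=[N:9]/C`. Its carbon C7 bears a methyl group and one hydrogen and is doubly bonded to N9, which bears a methyl group of its own. The two receiving atoms are neighbours as well, one carbon and one nitrogen. H5 passes from carbon to carbon, and H1 passes from oxygen to nitrogen.

Which parts stand outside the change? The bonds of the three-membered ring, the bonds to both methyl groups and the bond from C5 to its other hydrogen appear nowhere among the bonds that change.

What is new on the product side? The aldehyde `[O:1]=[CH:5]C1CC1` has a C5-O1 double bond, and C5 now bears one hydrogen and the ring. The amine `C[CH2:7][NH:9]C` has a new hydrogen on each of C7 and N9.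

Geometries from B3LYP-D3(BJ)/def2-SVP; on them electronic energies in the gas phase, barriers from the separated molecules.

This step's barrier is 29.8 kcal/mol at M06-2X/def2-TZVP and 29.6 kcal/mol at ωB97M-V/def2-TZVP: it moves by -0.2 kcal/mol.

For that change the class's median is -0.2 kcal/mol over 92 steps computed alike; eight of ten lie between -0.6 kcal/mol and +0.2 kcal/mol; this step lies inside that span.

The class's median move, -0.2 kcal/mol, is small: what counts on a next step of this class computed alike is the allowance: the barrier at M06-2X/def2-TZVP with the median added came within 0.4 kcal/mol of the barrier at ωB97M-V/def2-TZVP in eight of ten or more of these steps.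

On this step itself 29.8 kcal/mol with the median added gives 29.6 kcal/mol, 0.0 kcal/mol from the 29.6 kcal/mol at ωB97M-V/def2-TZVP: within that allowance; taken as it is, the barrier at M06-2X/def2-TZVP misses that at ωB97M-V/def2-TZVP by 0.2 kcal/mol; this step is one of the 92 steps counted.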